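The ylide `C/[N+:9]([CH2-:8])=[CH:6]/C` has its nitrogen N9 flanked by two carbon ends: C8 is a bare methylene end and C6 carries a methyl group, while N9 itself bears a further methyl group. The alkyne `C[C:7]#[C:2]c1ccco1` has two triple-bonded carbons: C2 carries a furan ring and C7 carries a methyl group. Each ylide end can attach to either alkyne carbon, so two paths open from the same pair of molecules. Path 1 is `C/[N+:9]([CH2-:8])=[CH:6]/C.C[C:7]#[C:2]c1ccco1>>C[N:9]1[CH2:8][C:2](c2ccco2)=[C:7](C)[C@H:6]1C`, in which C6-C7 and C8-C2 form. Path 2 is `C/[N+:9]([CH2-:8])=[CH:6]/C.C[C:7]#[C:2]c1ccco1>>C[N:9]1[CH2:8][C:7](C)=[C:2](c2ccco2)[C@H:6]1C`, in which C6-C2 and C8-C7 form. On each path C6-N9 drops to a single bond and C2-C7 drops from a triple to a double bond. The product of path 1, `C[C:7]1=[C:2](c2ccco2)[CH2:8][N:9](C)[C@@H:6]1C`, has C6 bonded to C7, and the product of path 2, `C[C:7]1=[C:2](c2ccco2)[C@@H:6](C)[N:9](C)[CH2:8]1`, has C6 bonded to C2; each holds a ring of five atoms containing N9.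

The forecaster reasoned that the ylide would react through its highest occupied orbital and the alkyne through its lowest unoccupied one. It reasoned that the furan ring should pull the larger empty-orbital coefficient onto C7. The forecaster thought that the methyl group on C6 would push occupied-orbital density toward C8. C8 would then bond to C7 and C6 to C2. Path 1 would instead pair C8 with the furan-bearing C2, whose orbital lobe should be smaller. The forecaster expected that path 2 would have the lower barrier.

The level is ωB97M-V/def2-TZVP//B3LYP-D3(BJ)/def2-SVP in the gas phase, the energies are given in electronic energy and a barrier is counted from the separated molecules, unless something else is named. The blind forecast that path 2 would have the lower barrier does not hold: the barrier in electronic energy above the separated molecules at ωB97M-V/def2-TZVP//B3LYP-D3(BJ)/def2-SVP in the gas phase on path 1, 1.7 kcal/mol, and that on path 2, 1.4 kcal/mol, are about the same.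

At the transition state of each path the reacting atoms form a ring of five atoms. Charges are IAO charges and bond orders are Wiberg bond orders in the IAO basis, at B3LYP-D3(BJ)/def2-SVP. C6-C7 has made 19% of its change in bond order at the transition state of path 1, and C8-C2 has made 17% of its change in bond order. C6-C7 and C8-C2 are about equally far along at the transition state of path 1. C6-C2 has made 17% of its change in bond order at the transition state of path 2, and C8-C7 has made 24% of its change in bond order. The transition state is early in both paths.

Returning to the energies, the barrier in electronic energy above the separated molecules at ωB97M-V/def2-TZVP//B3LYP-D3(BJ)/def2-SVP in the gas phase of path 2 and that of path 1 lie 0.3 kcal/mol apart, which counts as about the same. Path 2 and path 1 lie too close to name a winner.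

How does charge sit on the reacting carbons at the two saddle points? At the methyl-bearing ylide end, the charge on C6 at the transition state of path 2, -0.10 e, is more positive than that at the transition state of path 1, -0.14 e. At the methylene end, the charge on C8 at the transition state of path 1, -0.30 e, and that at the transition state of path 2, -0.32 e, are about the same. The alkyne contributes C7 with a charge of -0.06 e at the transition state of path 1 and C2 with a charge of -0.13 e. Its carbons appear on the other path as C7 with a charge of -0.04 e at the transition state of path 2 and C2 with a charge of -0.14 e.

On the product side, the reaction energy in electronic energy between the separate, relaxed molecules of the two sides at ωB97M-V/def2-TZVP//B3LYP-D3(BJ)/def2-SVP in the gas phase on path 1, -86.3 kcal/mol, is lower than that on path 2, -85.1 kcal/mol. The barrier in electronic energy above the separated molecules at B3LYP-D3(BJ)/def2-SVP in the gas phase on path 1, -1.3 kcal/mol, and that on path 2, -1.7 kcal/mol, are about the same.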